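`[CH:6]#[N+:1][S-:7].CO[C:5]1=[CH:3]CCCC1=O>>CO[C@:5]12C(=O)CCC[C@H:3]1[S:7][N:1]=[CH:6]2`

`C[C:6]#[N+:1][S-:7].CO[C:5]1=[CH:3]CCCC1=O>>CO[C@:5]12C(=O)CCC[C@H:3]1[S:7][N:1]=[C:6]2C`

Read from left to right, both reactions drawn here are of one class: each is a 1,3-dipolar cycloaddition of a nitrile sulfide to an alkene.

One change separates the two drawings: the hydrogen member has a hydrogen on C6 of the nitrile sulfide, and the methyl member has a methyl group on that same carbon. The dipole in each is a three-atom chain of C6, N1 and S7, with C6-N1 drawn as a triple bond, a formal plus charge on N1 and a formal minus charge on S7. The alkene partner is the same molecule in both: a six-membered carbon ring holding a ketone, with a methoxy group on the alkene carbon next to the carbonyl carbon. That methoxy-bearing carbon is C5. The other alkene carbon is C3, which carries one hydrogen. Two bonds form, C6-C5 and S7-C3, and none is drawn as breaking. C5-C3 drops to a single bond, and C6-N1 is a double bond in the product. The changed group sits directly on C6, an atom that gains a bond. Each product is a bicycle: a new five-membered ring fused to the original six-membered ring, with the ketone and the methoxy group still in place. C5 and C3 are stereocentres in both products.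

Every barrier below is computed at B3LYP-D3(BJ)/def2-SVP in the gas phase; both kinds of energy rest on the geometries computed at B3LYP-D3(BJ)/def2-SVP, and the harmonic frequencies are computed there too; at 1.0 kcal/mol or less a gap counts as too close to call; for either member a barrier is the height above the separated molecules; the free energies are for 298.15 K, each molecule taken as an ideal gas at 1 atm; two freely moving molecules have become one body at the saddle point, which trades translation and rotation for vibration, and the free energy counts this trade where the electronic energy does not.

In electronic energy the barrier is 5.0 kcal/mol for the hydrogen member and 4.9 kcal/mol for the methyl member, a gap of 0.1 kcal/mol: too close to call.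

In free energy the calculation gives 16.7 kcal/mol for the hydrogen member and 18.2 kcal/mol for the methyl member: the hydrogen member has the lower barrier, by 1.5 kcal/mol.

The hydrogen member's barrier moves by +11.7 kcal/mol from electronic energy to free energy, the methyl member's by +13.3 kcal/mol; the gap between the two, counted as the methyl member's barrier less the hydrogen member's, changes from -0.1 kcal/mol to +1.5 kcal/mol, by 1.6 kcal/mol.

For the 522 pairs counted in this class, which 364 reactions make up, the median size of a barrier's move is 13.0 kcal/mol, that of a gap's move 0.5 kcal/mol; 1.0 kcal/mol or less is the move of eight gaps in ten; among the 284 pairs with a called gap in electronic energy the order is the same in free energy for 229, the other way round for 1 and too close to call for 54; this pair is one of those counted.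

For a further pair of this class, the gap in free energy is estimated as the gap in electronic energy, plus or minus 1.0 kcal/mol in eight cases of ten; a barrier by itself moves by 13.0 kcal/mol in the median, at least twice as far as a gap (0.5 kcal/mol); the 1.0 kcal/mol comes from the spread of the gaps' moves and says nothing of the error of the harmonic treatment.

Here the gap moves by 1.6 kcal/mol, which is beyond the allowance of 1.0 kcal/mol; the order of the two is too close to call in electronic energy and called in free energy, with the hydrogen member the lower.

How often such an estimate holds was counted on some computed cases of the class; for further cases it may hold less often.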